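Start with the drawing, the way you would before setting up a reaction: `Cl[c:3]1o[cH:7][cH:9][cH:5]1.Clc1ccccc1[CH:2]=[O:1]>>Clc1ccccc1[C@H:2]1[C@:3]2(Cl)O[C@@H:7]([CH:9]=[CH:5]2)[O:1]1`. The ring partner is `Cl[c:3]1[cH:5][cH:9][cH:7]o1`. Its C3 carries the chlorine and sits beside the ring oxygen, and C7 on the other side of that oxygen carries a hydrogen. The other partner is an aldehyde, with C2 as the carbonyl carbon and O1 as its oxygen. Two bonds form, C3-C2 and C7-O1, and a new ring closes across the furan. In the same step C5-C9 rises to a double bond, while C3-C5, C9-C7 and C2-O1 each drop to a single bond.

One thing differs between the two reactions: the group on C2. One member starts from the aldehyde `[O:1]=[CH:2]c1ccccc1Cl`, with its 2-chlorophenyl group, and the other from `CC(=O)OC[CH:2]=[O:1]`, with its acetoxymethyl group. Either group sits directly on C2, an atom that takes a new bond.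

From the structures alone, the forecaster reasoned that the barrier would depend mainly on how electrophilic the aldehyde carbonyl would be and on what would be lost as C2 went from flat to tetrahedral. The forecaster expected the aryl ring to give up its conjugation with the carbonyl on the way to the transition state, and it expected the ortho chlorine beside C2 to add a further cost. The forecaster thought the ester oxygen in the acetoxymethyl chain would pull electrons from the carbonyl, and it thought that chain would have no conjugation to give up. The forecaster concluded that the acetoxymethyl member would have the lower barrier and guessed the size of the gap as well.

What follows is electronic energy at ωB97M-V/def2-TZVP on geometries from B3LYP-D3(BJ)/def2-SVP in the gas phase, with each barrier counted from the separated molecules, wherever nothing else is named. The blind forecast that the acetoxymethyl member would have the lower barrier holds: the barrier in electronic energy above the separated molecules at ωB97M-V/def2-TZVP//B3LYP-D3(BJ)/def2-SVP in the gas phase for the acetoxymethyl member, 21.0 kcal/mol, is lower than that for the 2-chlorophenyl member, 23.6 kcal/mol. As for the size of the gap, the blind forecast of 3.0 kcal/mol for the gap by which the acetoxymethyl member would lie below the other, both barriers taken in electronic energy above the separated molecules at ωB97M-V/def2-TZVP//B3LYP-D3(BJ)/def2-SVP in the gas phase, came out 0.4 kcal/mol too large, which counts as a hit. Stated from one member to the other, the barrier in electronic energy above the separated molecules at ωB97M-V/def2-TZVP//B3LYP-D3(BJ)/def2-SVP in the gas phase of the acetoxymethyl member lies 2.6 kcal/mol below that of the 2-chlorophenyl member.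

Now to the two transition states, each with its two new bonds. Bond orders are Wiberg bond orders in the IAO basis and charges are IAO charges, at B3LYP-D3(BJ)/def2-SVP. The transition state is central in both members. The group stands on C2. The bond to look at next is C3-C2, which ends on that carbon. C3-C2 at the transition state of the 2-chlorophenyl member, 1.97 Å, is longer than that bond at the transition state of the acetoxymethyl member, 1.91 Å. The other new bond is C7-O1, at the oxygen end of the carbonyl. C7-O1 at the transition state of the 2-chlorophenyl member, 1.89 Å, is shorter than that bond at the transition state of the acetoxymethyl member, 2.00 Å. Staying with that oxygen, the charge on O1 at the transition state of the acetoxymethyl member, -0.48 e, is more negative than that at the transition state of the 2-chlorophenyl member, -0.45 e. For the three carbons that take new bonds or stand at the ends of them, the two members are about the same in the charge on C3, the charge on C7 and the charge on C2, all at the transition state.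

Where the step ends, the reaction energy in electronic energy between the separate, relaxed molecules of the two sides at ωB97M-V/def2-TZVP//B3LYP-D3(BJ)/def2-SVP in the gas phase for the 2-chlorophenyl member, 1.0 kcal/mol, is higher than that for the acetoxymethyl member, -3.3 kcal/mol. A second pair of barriers completes the energies: the barrier in electronic energy above the separated molecules at B3LYP-D3(BJ)/def2-SVP in the gas phase for the acetoxymethyl member, 17.8 kcal/mol, is lower than that for the 2-chlorophenyl member, 22.6 kcal/mol.

Which C7-O1 distance goes with the lower barrier in this pair?

In this pair the lower barrier in electronic energy above the separated molecules at ωB97M-V/def2-TZVP//B3LYP-D3(BJ)/def2-SVP in the gas phase goes with the longer C7-O1 distance at the transition state.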